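What has to change in `CC[SiH2:8][N:5](C)[C:6](C)=[O:3]>>CC[SiH2:8][O:3]/[C:6](C)=[N:5]/C`, and how high is the barrier for it?

Si8-O3 has to form and Si8-N5 has to break. As drawn, from left to right, this step is a 1,3-shift of a silyl group from nitrogen to oxygen. Start with the reactant, `CC[SiH2:8][N:5](C)[C:6](C)=[O:3]`. It is an amide whose nitrogen, N5, carries three groups: the silyl group through Si8, a methyl group, and the carbonyl carbon C6. Si8 bears an ethyl group and two hydrogens. C6 bears a methyl group and is double-bonded to O3, the atom that receives the silyl group. In the product, `CC[SiH2:8][O:3]/[C:6](C)=[N:5]/C`, O3 bears Si8 and C6. C6-O3 drops to a single bond and N5-C6 rises to a double bond, and N5 now bears C6 and its methyl group.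

Gas phase, electronic energies, barriers from the reactant at its lowest located minimum; the geometries come from B3LYP-D3(BJ)/def2-SVP. At B3LYP-D3(BJ)/def2-SVP this step's barrier is 15.8 kcal/mol, at B3LYP-D3(BJ)/def2-TZVP 15.0 kcal/mol: a move by -0.8 kcal/mol. In its class, 185 steps computed alike, the same change comes to -0.5 kcal/mol in the median and to between -0.9 kcal/mol and -0.2 kcal/mol in eight of ten: this step lies inside that span. For a next step computed alike expect the barrier at B3LYP-D3(BJ)/def2-TZVP within 0.4 kcal/mol of its barrier at B3LYP-D3(BJ)/def2-SVP plus the class's median: of the steps counted, eight of ten or more bear that out. This step's own two misses: 0.8 kcal/mol with nothing added, 0.3 kcal/mol with the median added (15.3 kcal/mol against 15.0 kcal/mol); the second is within the allowance. This step is one of the 185 steps counted.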